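In `C/[N:3]=[N+:7](\C)[N-:1]C1CC1` the three-nitrogen chain has a formal negative charge on N1 and a formal positive charge on N7, with a cyclopropyl group on N1 and methyl groups on N3 and N7. Its partner `Cl[C:8]#[CH:6]` bears chlorine on C8 and hydrogen on C6. The trifluoroacetyl member, `C/[N:3]=[N+:7](\C)[N-:1]C(=O)C(F)(F)F`, differs in one place: a trifluoroacetyl group stands on N1 in place of the cyclopropyl group. The cyclopropyl member is drawn as `C/[N:3]=[N+:7](\C)[N-:1]C1CC1.Cl[C:8]#[CH:6]>>C[N:3]1[N:7](C)[N:1](C2CC2)[CH:6]=[C:8]1Cl`. N3-C8 and N1-C6 form in the same step, and a five-membered ring of three nitrogens and two carbons closes. The changed group therefore sits on an atom that forms a new bond.

The forecaster reasoned that the barrier would depend mainly on how willing the dipole was to give electron density from N1 into the alkyne. A cyclopropyl group should act as a slight donor and leave the density on N1 high. The reorganization needed on the way to the transition state should then stay small. The trifluoroacetyl group was thought to do the opposite. Its carbonyl should pull the negative charge toward oxygen, and the trifluoromethyl group should strengthen that pull. The forecaster argued that this would lower the dipole's occupied frontier orbital and weaken the interaction at the transition state. It reasoned that stabilization gained in the reactant would be partly given up as N1 bonded to C6. The forecaster concluded that the cyclopropyl member would have the lower barrier, and it guessed a value for the gap.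

The level is ωB97M-V/def2-TZVP//B3LYP-D3(BJ)/def2-SVP in the gas phase and the energies are given in electronic energy, unless something else is named; a barrier is counted from the separated molecules. The blind forecast that the cyclopropyl member would have the lower barrier does not hold: the barrier in electronic energy above the separated molecules at ωB97M-V/def2-TZVP//B3LYP-D3(BJ)/def2-SVP in the gas phase for the cyclopropyl member, 14.5 kcal/mol, is higher than that for the trifluoroacetyl member, 12.5 kcal/mol. On the size of the gap, the blind forecast of 4.0 kcal/mol for the gap by which the cyclopropyl member would lie below the other, both barriers taken in electronic energy above the separated molecules at ωB97M-V/def2-TZVP//B3LYP-D3(BJ)/def2-SVP in the gas phase, came out 6.0 kcal/mol too large. In the calculation, the barrier in electronic energy above the separated molecules at ωB97M-V/def2-TZVP//B3LYP-D3(BJ)/def2-SVP in the gas phase of the cyclopropyl member lies 2.0 kcal/mol above that of the trifluoroacetyl member. The barrier in electronic energy above the separated molecules at B3LYP-D3(BJ)/def2-SVP in the gas phase for the cyclopropyl member, 10.0 kcal/mol, is higher than that for the trifluoroacetyl member, 6.3 kcal/mol.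

The changed group stands on N1. The bond to ask about next is N1-C6, and then its partner N3-C8. By bond order is meant the Wiberg bond order in the IAO basis, by charge the IAO charge, at B3LYP-D3(BJ)/def2-SVP. N1-C6 and N3-C8 are about equally far along at the transition state of the trifluoroacetyl member, and N3-C8 and N1-C6 are about equally far along at the transition state of the cyclopropyl member. The transition state is early in both members. The two members are about the same in the share of its change in bond order that N3-C8 has made, the share of its change in bond order that N1-C6 has made, the charge on N1 and the charge on C8, all at the transition state. C6 is the atom that bonds to N1, and there the charge on C6 at the transition state of the trifluoroacetyl member, -0.19 e, is more positive than that at the transition state of the cyclopropyl member, -0.26 e. At N3, on the other end of the chain from the changed group, the charge on N3 at the transition state of the trifluoroacetyl member, -0.19 e, is more positive than that at the transition state of the cyclopropyl member, -0.24 e. At the end of the step, the reaction energy in electronic energy between the separate, relaxed molecules of the two sides at ωB97M-V/def2-TZVP//B3LYP-D3(BJ)/def2-SVP in the gas phase for the trifluoroacetyl member, -66.9 kcal/mol, is lower than that for the cyclopropyl member, -61.8 kcal/mol. Does the charge on N3 at the transition state go along with the barrier here?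

In this pair the lower barrier in electronic energy above the separated molecules at ωB97M-V/def2-TZVP//B3LYP-D3(BJ)/def2-SVP in the gas phase goes with the less negative charge on N3 at the transition state.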